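Read the groups at the reacting atoms straight off the drawing: `CC(=O)/[CH:6]=[N+:2](\C)[CH2-:5].C[Se][CH:8]=[CH2:1]>>C[Se][C@H:8]1[CH2:5][N:2](C)[C@H:6](C(C)=O)[CH2:1]1`. As drawn, from left to right, this step is a 1,3-dipolar cycloaddition of an azomethine ylide to an alkene. What stands on the left? The ylide carries an acetyl group and one hydrogen on C6, and C6 is double-bonded to N2, which bears the formal positive charge and a methyl group. N2 is also joined to C5, a methylene end with the formal negative charge. The other molecule is an alkene: C8 carries a methylseleno group and one hydrogen, and C1 is the methylene end of its double bond. And on the right? You find a single uncharged molecule, a pyrrolidine: a five-membered ring of N2, C6, C1, C8 and C5, with the methyl group on N2, the acetyl group on C6 and the methylseleno group on C8. Which bonds are new? Two bonds form, C6-C1 and C5-C8. Which are gone? No pair of atoms comes apart. C1-C8 drops to a single bond, and a single bond also replaces the double bond between C6 and N2. In the product as drawn, C6 and C8 are stereocentres, while C1 and C5 are ring methylene groups. Reaction energies are differences between the separate, relaxed molecules of the two sides; one set of geometries, optimised at B3LYP-D3(BJ)/def2-SVP, serves both levels; the comparison is of electronic energies in the gas phase. For this step the calculation gives a reaction energy of -54.7 kcal/mol at M06-2X/def2-TZVP and of -60.2 kcal/mol at ωB97M-V/def2-TZVP: a shift of -5.5 kcal/mol. Over 449 counted steps of this class, the median shift is -4.5 kcal/mol and eight of ten fall between -5.3 kcal/mol and -3.6 kcal/mol; this step is among those counted and lies under that span. As to a further step of the class, the estimate of the reaction energy at ωB97M-V/def2-TZVP is the value at M06-2X/def2-TZVP less 4.5 kcal/mol, allowing 0.9 kcal/mol, that span's farthest reach from its median; what the margin covers is the shift's spread among the counted steps, not the error of either level. Applied to this step, the rule turns -54.7 kcal/mol into -59.2 kcal/mol (less 4.5 kcal/mol); at ωB97M-V/def2-TZVP the calculation gives -60.2 kcal/mol; the two values lie 1.0 kcal/mol apart, outside the margin.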